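The forecaster could see the structures, the bonds that change, the level of theory and the medium, and it could see no number from the calculation. The step as drawn is `COc1cccc([C:7]2=[CH:2][C:10](=[O:1])[C:8](=[O:4])[O:9]2)c1>>COc1cccc([C:7]([CH:2]=[C:10]=[O:1])=[O:9])c1.[C-:8]#[O+:4]`. The step drawn here, read from left to right, is a loss of carbon monoxide from a furan-2,3-dione to an alpha-oxoketene.

Take the starting material apart by eye. The five-membered ring holds O9, C7, C2, C10 and C8. C7 carries the aryl ring with its methoxy group, and C2 carries the one hydrogen on the ring. C10 and C8 are bonded to each other as two carbonyl carbons, with O1 on C10 and O4 on C8. C8 is bonded to the ring oxygen O9 on one side and to C10 on the other. Two bonds break, O9-C8 and C8-C10, and C8 leaves the ring, taking O4 along as carbon monoxide. The four remaining ring atoms open into a chain. In the drawn product O9-C7 rises to a double bond, C2-C7 drops to a single bond, C10-C2 rises to a double bond, and C8-O4 rises to a triple bond. C7 ends up as the ketone carbon next to the aryl ring, and C10 as the ketene carbon that keeps O1.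

The forecaster reasoned that two ring bonds would be lost and only pi bonds gained. It expected a barrier of the size that a step run on heating would have. The forecaster judged that the carbon-carbon bond C8-C10 would be the weaker and more polarizable of the two, and that it should stretch the further at the saddle point. It thought that O9-C8 would keep some partial bonding while O9 would begin to gain carbonyl character toward C7. It concluded that the transition state should be central on the path, neither clearly early nor late.

Now the calculation, and with it the height of the climb. Barriers are counted from the minimum at the reactant end of the path; unless something else is named they are given in electronic energy, in the gas phase, at ωB97M-V/def2-TZVP//B3LYP-D3(BJ)/def2-SVP. On the geometries optimised at B3LYP-D3(BJ)/def2-SVP, the saddle point's and those of the minima on both sides, the barrier in electronic energy above the minimum at the reactant end of the path in the gas phase comes to 28.5 kcal/mol at B3LYP-D3(BJ)/def2-SVP, 27.6 kcal/mol at B3LYP-D3(BJ)/6-31G(d), 29.5 kcal/mol at ωB97X-D/6-311+G(d,p), 33.1 kcal/mol at ωB97X-D/def2-SVP and 28.2 kcal/mol at ωB97M-V/def2-TZVP. The blind forecast of 34.0 kcal/mol for the barrier in electronic energy above the minimum at the reactant end of the path at ωB97M-V/def2-TZVP//B3LYP-D3(BJ)/def2-SVP in the gas phase was 5.8 kcal/mol too high. The whole step comes with a reaction energy in electronic energy between the minima at the two ends of the path at ωB97M-V/def2-TZVP//B3LYP-D3(BJ)/def2-SVP in the gas phase that comes to 12.3 kcal/mol.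

The saddle point carries a single imaginary frequency of 261i cm-1, and the path has a single stage.

Then the two bonds that have to go. In the ring of the reactant the calculation finds an O9-C8 distance of 1.39 Å at the reactant end of the path. The saddle point has an O9-C8 distance of 2.07 Å at the transition state. The forecast of 1.82 Å for O9-C8 was 0.25 Å too short.

The carbon-carbon bond is the other one to look at. It starts from a C8-C10 distance of 1.56 Å at the reactant end of the path, and the saddle point has a C8-C10 distance of 2.08 Å at the transition state. As for this distance, the forecast of 2.05 Å for C8-C10 was 0.03 Å too short, which counts as a hit. But the guess that C8-C10 would stretch the further does not hold: O9-C8 lengthens more between the reactant and the saddle point.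

How far have these bonds come by the top of the climb? The charges are IAO charges and the bond orders are of Wiberg's kind, in the IAO basis, at B3LYP-D3(BJ)/def2-SVP. On the breaking side, the bond order of C8-C10 at the transition state, 0.35, is larger than that of O9-C8, 0.25. Among the bonds of the chain, the same structure shows a bond order of 1.55 for O9-C7 at the transition state, a bond order of 1.45 for C10-C2 and a bond order of 1.20 for C2-C7. The leaving fragment has a bond order of 2.39 for C8-O4, and the ketene end has a bond order of 1.95 for C10-O1.

The atoms of the breaking bonds carry charge as well. The ring oxygen shows -0.32 e on O9 at the reactant end of the path and then -0.42 e on O9 at the transition state. For the leaving carbon the pair is 0.47 e on C8 at the reactant end of the path and 0.27 e on C8 at the transition state. The ketene carbon has 0.29 e on C10 at the reactant end of the path and then 0.43 e on C10 at the transition state.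

The motion across the saddle point divides the stretching between the two bonds: O9-C8 makes up 35% of the stretching of the two breaking bonds in the imaginary mode, and C8-C10 makes up 65% of the stretching of the two breaking bonds in the imaginary mode.

The remaining measure is progress. O9-C8 stands at 75% of its change in bond order at the transition state, and C8-C10 stands at 59% of its change in bond order. At the transition state, C8-C10 is less advanced than O9-C8. Along the path O9-C8 changes before C8-C10. The transition state has a synchronicity of 0.88 at the transition state. The two breaking bonds have made 67% of their change in bond order on average at the transition state. The blind forecast that the transition state would be central does not hold: this is a late transition state.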